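The bonds we have to make in `c1ccc([C:7]#[N+:3][CH2-:1])cc1.N#CC[CH:6]=[CH2:4]>>N#CC[C@@H:6]1[C:7](c2ccccc2)=[N:3][CH2:1][CH2:4]1` are C7-C6 and C1-C4, and the drawing shows none that breaks. Let us write the molecules out one at a time. The partner that stays the same is `c1ccc([C:7]#[N+:3][CH2-:1])cc1`: a phenyl ring on C7, C7 joined to N3, and N3 joined to the methylene end C1. The alkene in this member is `N#CC[CH:6]=[CH2:4]`, with the cyanomethyl group on C6 and two hydrogens on C4. C7 bonds to C6, C1 bonds to C4, C7-N3 drops from a triple to a double bond, and C6-C4 drops to a single bond. The product `N#CC[C@H]1CCN=C1c1ccccc1` has a five-membered ring.

Now we make one change. In the second member the alkene is `FC(F)(F)[CH:6]=[CH2:4]`: a trifluoromethyl group stands on C6 in place of the cyanomethyl group. The changed group sits directly on C6, an atom that gains a bond. C4 is the neighbour of that atom, while C1 and C7 belong to the partner common to both members. What does this one swap do to the barrier? What happens at C7-C6, the new bond at the changed carbon? And what happens at C1-C4, across the alkene?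

For the energies, unless something else is named, barriers are counted from the separated molecules and given in electronic energy, in the gas phase, at ωB97M-V/def2-TZVP//B3LYP-D3(BJ)/def2-SVP. Going from the cyanomethyl member to the trifluoromethyl member lowers the barrier in electronic energy above the separated molecules at ωB97M-V/def2-TZVP//B3LYP-D3(BJ)/def2-SVP in the gas phase by 2.0 kcal/mol, from 3.3 kcal/mol to 1.3 kcal/mol. Alongside it, the barrier in electronic energy above the separated molecules at B3LYP-D3(BJ)/def2-SVP in the gas phase for the trifluoromethyl member, -2.8 kcal/mol, is lower than that for the cyanomethyl member, 0.2 kcal/mol.

Now we look at each saddle point, beginning at the carbon that carries the group. In the computed structures, C7-C6 at the transition state of the cyanomethyl member, 2.41 Å, is shorter than that bond at the transition state of the trifluoromethyl member, 2.52 Å. We cross the alkene to C4 and its new partner C1. There C1-C4 at the transition state of the cyanomethyl member, 2.48 Å, is longer than that bond at the transition state of the trifluoromethyl member, 2.42 Å. Within each member we can read the two distances against each other. C7-C6 at the transition state of the cyanomethyl member, 2.41 Å, is shorter than C1-C4, 2.48 Å, and C1-C4 at the transition state of the trifluoromethyl member, 2.42 Å, is shorter than C7-C6, 2.52 Å.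

Lengths are one measure and bond orders are another, and bond orders are Wiberg bond orders in the IAO basis, at B3LYP-D3(BJ)/def2-SVP. Which of the two new bonds has come further in each member? C1-C4 and C7-C6 are about equally far along at the transition state of the cyanomethyl member, and at the transition state of the trifluoromethyl member, C1-C4 and C7-C6 are about equally far along. How far along is the whole event? The mean share of their change in bond order that the two forming bonds have made at the transition state of the cyanomethyl member, 24%, and that at the transition state of the trifluoromethyl member, 20%, are about the same, and the transition state is early in both members. How evenly do the two new bonds share the work? In the calculation, the synchronicity at the transition state of the cyanomethyl member, 0.97, is larger than that at the transition state of the trifluoromethyl member, 0.89.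

Where does the step end? The cyanomethyl member comes to a reaction energy of -78.5 kcal/mol in electronic energy between the separate, relaxed molecules of the two sides at ωB97M-V/def2-TZVP//B3LYP-D3(BJ)/def2-SVP in the gas phase for the cyanomethyl member. The trifluoromethyl member comes to a reaction energy of -79.5 kcal/mol in electronic energy between the separate, relaxed molecules of the two sides at ωB97M-V/def2-TZVP//B3LYP-D3(BJ)/def2-SVP in the gas phase for the trifluoromethyl member.

And the C7-C6 distance at the transition state, does it go along with the barrier here?

In this pair the lower barrier in electronic energy above the separated molecules at ωB97M-V/def2-TZVP//B3LYP-D3(BJ)/def2-SVP in the gas phase goes with the longer C7-C6 distance at the transition state.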